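Frontier orbitals first, for the two molecules on the board. Partner A is `[CH2-:2][N+:4]#[C:8]c1cccc(C#N)c1`, which bears C2, N4 and C8, and partner B is `COC(=O)[C:3]#[N:5]`, which bears C3 and N5. On the one side we have the HOMO of partner A at -5.9 eV at B3LYP-D3(BJ)/def2-SVP and the LUMO of partner A at -2.1 eV at B3LYP-D3(BJ)/def2-SVP. On the other we have the HOMO of partner B at -8.9 eV at B3LYP-D3(BJ)/def2-SVP and the LUMO of partner B at -2.1 eV at B3LYP-D3(BJ)/def2-SVP. Which pairing of filled and empty orbital do we look at? The gap from the HOMO of partner B to the LUMO of partner A at B3LYP-D3(BJ)/def2-SVP, 6.7 eV, is larger than the gap from the HOMO of partner A to the LUMO of partner B at B3LYP-D3(BJ)/def2-SVP, 3.8 eV.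

Now let us write out the whole step: `N#Cc1cccc([C:8]#[N+:4][CH2-:2])c1.COC(=O)[C:3]#[N:5]>>COC(=O)[C:3]1=[N:5][CH2:2][N:4]=[C:8]1c1cccc(C#N)c1`. As drawn, from left to right, this step is a 1,3-dipolar cycloaddition of a nitrile ylide to a cyano group.

We read the structures. C8 carries a benzene ring with a cyano group of its own, N4 stands between C8 and the methylene end C2, and the formal charges sit on N4 and C2. In partner B, C3 carries the ester group and is joined to N5. Two bonds form, C8-C3 and C2-N5. C3-N5 and N4-C8 are each a triple bond on the left of the arrow and a double bond on the right. The drawn product holds a five-membered ring.

Our yardstick for what comes next: the bond orders are of Wiberg's kind, in the IAO basis and the charges are IAO charges, at B3LYP-D3(BJ)/def2-SVP. Do the two new bonds form in one motion, or does one run ahead? How far has each come at the crossing point?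

The optimised transition state has a single imaginary frequency of 288i cm-1 and C8-C3 at 2.26 Å and C2-N5 at 2.35 Å at the transition state. The ring bonds end up with C8-C3 measuring 1.50 Å at the product end of the path and C2-N5 measuring 1.45 Å. In terms of bond order, the bond order of C8-C3 at the transition state, 0.25, and that of C2-N5, 0.23, are about the same. The two forming bonds have made 22% of their change in bond order on average at the transition state, and C8-C3 and C2-N5 are about equally far along at the transition state. What of the bonds already present? The transition state carries a C3-N5 bond order of 2.59 at the transition state and a C2-N4 bond order of 1.52. Following the whole path, along the path C8-C3 and C2-N5 change together, and along the path the bonds change in one stage. Where does this point lie between the two ends? The saddle point is early.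

Which way has charge moved by then? Partner A has given up 0.21 e of charge at the transition state, and partner B has taken up 0.21 e of charge at the transition state.

How high is the climb? What follows is electronic energy at ωB97M-V/def2-TZVP on geometries from B3LYP-D3(BJ)/def2-SVP in the gas phase, with each barrier counted from the separated molecules, wherever nothing else is named. The calculation gives a 0.9 kcal/mol barrier in electronic energy above the separated molecules at ωB97M-V/def2-TZVP//B3LYP-D3(BJ)/def2-SVP in the gas phase. Beside it stands a 7.6 kcal/mol barrier in electronic energy above the complex of the two partners at ωB97M-V/def2-TZVP//B3LYP-D3(BJ)/def2-SVP in the gas phase.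

And where does the step end? We arrive at a reaction energy that comes to -69.1 kcal/mol in electronic energy between the separate, relaxed molecules of the two sides at ωB97M-V/def2-TZVP//B3LYP-D3(BJ)/def2-SVP in the gas phase.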